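Student: How high is the barrier for this step, and how far does that number differ from one level of theory to another?

Tutor: Let us begin with the structures and leave the numbers for later. Here is the step as drawn: `CCC(=O)C[S:3]CC.C[C:2](=[O:6])[O:5][OH:1]>>CCC(=O)C[S@:3](CC)=[O:1].C[C:2]([OH:6])=[O:5]`. S3 carries an ethyl group and a methylene group, and that methylene leads on to a ketone carbonyl. In the other molecule, O1 carries H1 and is bonded to O5. O5 sits on C2, and C2 also bears a methyl group and the doubly bonded O6. Read across the arrow and you can list the changes. S3-O1 and H1-O6 are the two bonds that form, and O1-H1 and O1-O5 are the two that break. On the right-hand side, C2-O6 drops to a single bond and O5-C2 rises to a double bond.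

As drawn, from left to right, this step is an oxidation of a sulfide or thiophene at sulfur by a peracid. The barrier is computed for the neutral sulfide and the neutral peracid in the gas phase, so it gives no rate, and this step alone does not show how a sulfide compares with its sulfoxide.

Now to how the energies were obtained. The saddle point and the minima on both sides were optimised at B3LYP-D3(BJ)/def2-SVP, and each further level is a single point on those same structures. Two questions are open. How high does the barrier stand at the level of the geometry? And what does each further level give on those structures?

A word on the convention: energies are given in electronic energy at B3LYP-D3(BJ)/def2-SVP in the gas phase and a barrier is counted from the separated molecules, unless something else is named. For the saddle point of this step, the calculation finds a barrier that comes to 6.3 kcal/mol in electronic energy above the separated molecules at B3LYP-D3(BJ)/def2-SVP in the gas phase. The whole step comes with a reaction energy of -32.5 kcal/mol in electronic energy between the separate, relaxed molecules of the two sides at B3LYP-D3(BJ)/def2-SVP in the gas phase.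

Now the further levels, one after another. Two of them differ in basis set alone, so we take them as a pair. The opening single point of the pair gives a barrier that comes to 19.9 kcal/mol in electronic energy above the separated molecules at M06-2X/6-31G(d)//B3LYP-D3(BJ)/def2-SVP in the gas phase. For the whole step it gives a reaction energy of -31.7 kcal/mol in electronic energy between the separate, relaxed molecules of the two sides at M06-2X/6-31G(d)//B3LYP-D3(BJ)/def2-SVP in the gas phase. Going from B3LYP-D3(BJ)/def2-SVP to M06-2X/6-31G(d)//B3LYP-D3(BJ)/def2-SVP, in electronic energy in the gas phase, raises the barrier, counted from the separated molecules, by 13.6 kcal/mol.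

The other member of the pair arrives at a barrier that comes to 18.1 kcal/mol in electronic energy above the separated molecules at M06-2X/6-311+G(d,p)//B3LYP-D3(BJ)/def2-SVP in the gas phase. The whole step then carries a reaction energy of -34.3 kcal/mol in electronic energy between the separate, relaxed molecules of the two sides at M06-2X/6-311+G(d,p)//B3LYP-D3(BJ)/def2-SVP in the gas phase. Going from B3LYP-D3(BJ)/def2-SVP to M06-2X/6-311+G(d,p)//B3LYP-D3(BJ)/def2-SVP, in electronic energy in the gas phase, raises the barrier, counted from the separated molecules, by 11.8 kcal/mol.

Two levels remain, and we take them one at a time. The next single point brings a barrier that comes to 11.8 kcal/mol in electronic energy above the separated molecules at PBE0-D3(BJ)/def2-TZVP//B3LYP-D3(BJ)/def2-SVP in the gas phase. Across the step it brings a reaction energy of -45.2 kcal/mol in electronic energy between the separate, relaxed molecules of the two sides at PBE0-D3(BJ)/def2-TZVP//B3LYP-D3(BJ)/def2-SVP in the gas phase. Going from B3LYP-D3(BJ)/def2-SVP to PBE0-D3(BJ)/def2-TZVP//B3LYP-D3(BJ)/def2-SVP, in electronic energy in the gas phase, raises the barrier, counted from the separated molecules, by 5.5 kcal/mol.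

The remaining single point brings a barrier that comes to 17.5 kcal/mol in electronic energy above the separated molecules at ωB97X-D/def2-TZVP//B3LYP-D3(BJ)/def2-SVP in the gas phase. Across the step it brings a reaction energy of -45.0 kcal/mol in electronic energy between the separate, relaxed molecules of the two sides at ωB97X-D/def2-TZVP//B3LYP-D3(BJ)/def2-SVP in the gas phase. Going from B3LYP-D3(BJ)/def2-SVP to ωB97X-D/def2-TZVP//B3LYP-D3(BJ)/def2-SVP, in electronic energy in the gas phase, raises the barrier, counted from the separated molecules, by 11.2 kcal/mol.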